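The ring of atoms in which the bonds change can be read from the reaction as drawn: `C[Si](C)(C)[C:7](C)=[N+:9]=[N-:2].Cl[C:5]#[CH:6]>>C[Si](C)(C)[C@:7]1(C)[N:9]=[N:2][CH:6]=[C:5]1Cl`. At the transition state the reacting atoms form a ring of five atoms: C7, N9, N2, C6 and C5. C7 carries a methyl group and the trimethylsilyl group, C5 carries the chlorine, and C6 carries the hydrogen of the alkyne. The step drawn here, read from left to right, is a 1,3-dipolar cycloaddition of a diazo compound to an alkyne.

Two bonds form, C7-C5 and N2-C6. C7-N9 drops to a single bond, and C5-C6 goes from the triple bond of the alkyne to the double bond of the new ring. In the product, C7 is a ring carbon that keeps its methyl and trimethylsilyl groups.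

What does it cost to reach the saddle point on the way to that ring? Is there one answer, or does the figure depend on the kind of energy and on the point where the count begins?

Energies are given in electronic energy at ωB97M-V/def2-TZVP//B3LYP-D3(BJ)/def2-SVP in the gas phase, unless something else is named, and a barrier is counted from the separated molecules. The bare count for the saddle point is a barrier in electronic energy above the separated molecules at ωB97M-V/def2-TZVP//B3LYP-D3(BJ)/def2-SVP in the gas phase that comes to 13.8 kcal/mol.

Does that figure stay put when zero-point energy enters? With zero-point energy the step has a barrier in electronic energy with zero-point energy above the separated molecules at ωB97M-V/def2-TZVP//B3LYP-D3(BJ)/def2-SVP in the gas phase that comes to 14.8 kcal/mol. Enthalpy is next, with a barrier in enthalpy above the separated molecules at ωB97M-V/def2-TZVP//B3LYP-D3(BJ)/def2-SVP in the gas phase that comes to 14.0 kcal/mol.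

The next quantity is the one that enters the rate of a step: the height of the saddle point once the thermal motion of the molecules at a given temperature and pressure is counted in. For this step the calculation has a barrier in free energy (harmonic, 1 atm) above the separated molecules at ωB97M-V/def2-TZVP//B3LYP-D3(BJ)/def2-SVP in the gas phase that comes to 27.2 kcal/mol. Seen as a shift, going from electronic energy to free energy (harmonic, 1 atm) at B3LYP-D3(BJ)/def2-SVP in the gas phase raises the barrier, counted from the separated molecules, by 13.3 kcal/mol.

The treatment of low modes and the standard state are still open. With low modes after Grimme, the step has a barrier in free energy (low modes after Grimme, 1 atm) above the separated molecules at ωB97M-V/def2-TZVP//B3LYP-D3(BJ)/def2-SVP in the gas phase that comes to 27.0 kcal/mol. A change of standard state gives a barrier in free energy (harmonic, 1 M) above the separated molecules at ωB97M-V/def2-TZVP//B3LYP-D3(BJ)/def2-SVP in the gas phase that comes to 25.3 kcal/mol. The same change with low modes after Grimme gives a barrier in free energy (low modes after Grimme, 1 M) above the separated molecules at ωB97M-V/def2-TZVP//B3LYP-D3(BJ)/def2-SVP in the gas phase that comes to 25.1 kcal/mol.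

Every figure so far begins at the separated molecules. The two partners can also meet in a complex, and that minimum at the reactant end of the path is a second zero. Counted from there, the calculation finds a barrier in electronic energy above the complex of the two partners at ωB97M-V/def2-TZVP//B3LYP-D3(BJ)/def2-SVP in the gas phase that comes to 17.5 kcal/mol. The free energy from the same zero comes out as a barrier in free energy (harmonic, 1 atm) above the complex of the two partners at ωB97M-V/def2-TZVP//B3LYP-D3(BJ)/def2-SVP in the gas phase that comes to 20.9 kcal/mol. How far apart do the two zeros lie? Counted from the complex of the two partners the barrier in electronic energy at B3LYP-D3(BJ)/def2-SVP in the gas phase is 6.3 kcal/mol higher than counted from the separated molecules. One caution: in a basis of this size each partner borrows the other's basis functions once the two are close, which lowers the complex and the transition state by a few kcal/mol against the separated molecules (basis-set superposition).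

Where does the step lead? The path has a reaction energy in electronic energy between the minima at the two ends of the path at B3LYP-D3(BJ)/def2-SVP in the gas phase that comes to -58.1 kcal/mol. The step has a reaction energy in electronic energy between the minima at the two ends of the path at ωB97M-V/def2-TZVP//B3LYP-D3(BJ)/def2-SVP in the gas phase that comes to -61.7 kcal/mol.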